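How high is the barrier of the step `CO[C:6]([CH:7]=[CH2:3])=[CH2:8].CN(C)C(=O)[C:1]#[CH:9]>>CO[C:6]1=[CH:7][CH2:3][CH:9]=[C:1](C(=O)N(C)C)[CH2:8]1`, and how far does its number differ from level to level for the same saddle point?

The ring of atoms in which the bonds change has six members at the saddle point, running C3, C7, C6, C8, C1 and C9 and back to C3. The structures show what each atom brings. C3 and C8 are the two methylene ends of the diene, and C6 carries the methoxy group. C9 is the alkyne carbon with a hydrogen on it, and C1 is the alkyne carbon with the dimethylamide group. Two new bonds are drawn, C3-C9 and C8-C1. In the drawing, C7-C6 rises to a double bond, C3-C7 drops to a single bond, C6-C8 drops to a single bond, and the triple bond C9-C1 ends as a double bond.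

The step drawn here, read from left to right, is a Diels-Alder reaction with an alkyne as the dienophile. Turning an acyl group about its bond to the alkyne carbon can give more than one saddle point, and only one of them is given here, so its barrier is not shown to be the lowest; a check of eight reactions of amide, aldehyde, trifluoromethyl ketone and diester alkynes (b3lyp-d3bj with def2-svp, up to five starts each) found two to four, the two lowest about the same in height on six, close on two.

The saddle point and the minima on both sides were optimised at B3LYP-D3(BJ)/def2-SVP in gas phase, and every other level below is a single point on those geometries. Two questions are open: what height does the level of the geometry give, and what does each other level give for the same saddle point?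

For the energies below, unless the sentence names something else, read every energy as electronic energy at B3LYP-D3(BJ)/def2-SVP in the gas phase and every barrier as measured from the separated molecules. The calculation gives the step a 14.0 kcal/mol barrier at B3LYP-D3(BJ)/def2-SVP in the gas phase, in electronic energy, above the separated molecules. Between the two sides of the reaction stands a reaction energy of -67.3 kcal/mol at B3LYP-D3(BJ)/def2-SVP in the gas phase, in electronic energy, between the separate, relaxed molecules of the two sides.

Now take the same functional with another basis set. The saddle point then carries a 13.0 kcal/mol barrier at B3LYP-D3(BJ)/6-31G(d)//B3LYP-D3(BJ)/def2-SVP in the gas phase, in electronic energy, above the separated molecules. The two sides of the step are separated by a reaction energy of -67.8 kcal/mol at B3LYP-D3(BJ)/6-31G(d)//B3LYP-D3(BJ)/def2-SVP in the gas phase, in electronic energy, between the separate, relaxed molecules of the two sides.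

What does a second functional give, with two basis sets in turn? The computed height for the saddle point is now a 17.6 kcal/mol barrier at M06-2X/6-31G(d)//B3LYP-D3(BJ)/def2-SVP in the gas phase, in electronic energy, above the separated molecules. From B3LYP-D3(BJ)/def2-SVP to M06-2X/6-31G(d)//B3LYP-D3(BJ)/def2-SVP the barrier, counted from the separated molecules, rises by 3.6 kcal/mol; both barriers are in electronic energy in the gas phase. For the whole step this level yields a reaction energy of -69.5 kcal/mol at M06-2X/6-31G(d)//B3LYP-D3(BJ)/def2-SVP in the gas phase, in electronic energy, between the separate, relaxed molecules of the two sides.

The second basis set comes next. Here the same saddle point has a 20.9 kcal/mol barrier at M06-2X/def2-TZVP//B3LYP-D3(BJ)/def2-SVP in the gas phase, in electronic energy, above the separated molecules. From B3LYP-D3(BJ)/def2-SVP to M06-2X/def2-TZVP//B3LYP-D3(BJ)/def2-SVP the barrier, counted from the separated molecules, rises by 6.9 kcal/mol; both barriers are in electronic energy in the gas phase. The whole step comes out with a reaction energy of -62.6 kcal/mol at M06-2X/def2-TZVP//B3LYP-D3(BJ)/def2-SVP in the gas phase, in electronic energy, between the separate, relaxed molecules of the two sides.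

Two functionals remain, each with a basis set of its own. What does the third give? The calculation assigns the saddle point a 12.4 kcal/mol barrier at PBE0-D3(BJ)/def2-SVP//B3LYP-D3(BJ)/def2-SVP in the gas phase, in electronic energy, above the separated molecules. From B3LYP-D3(BJ)/def2-SVP to PBE0-D3(BJ)/def2-SVP//B3LYP-D3(BJ)/def2-SVP the barrier, counted from the separated molecules, falls by 1.6 kcal/mol; both barriers are in electronic energy in the gas phase. The step as a whole has a reaction energy of -77.7 kcal/mol at PBE0-D3(BJ)/def2-SVP//B3LYP-D3(BJ)/def2-SVP in the gas phase, in electronic energy, between the separate, relaxed molecules of the two sides.

And the last functional? The same saddle point stands at a 21.8 kcal/mol barrier at ωB97X-D/def2-TZVP//B3LYP-D3(BJ)/def2-SVP in the gas phase, in electronic energy, above the separated molecules. From B3LYP-D3(BJ)/def2-SVP to ωB97X-D/def2-TZVP//B3LYP-D3(BJ)/def2-SVP the barrier, counted from the separated molecules, rises by 7.8 kcal/mol; both barriers are in electronic energy in the gas phase. The two sides of the step lie apart by a reaction energy of -65.7 kcal/mol at ωB97X-D/def2-TZVP//B3LYP-D3(BJ)/def2-SVP in the gas phase, in electronic energy, between the separate, relaxed molecules of the two sides.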